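`N#C[C@H:3](CO)[NH:4][CH3:7]`

Three bonds change as drawn in this step: C3-H3 breaks, C7-H7 breaks, and H7-H3 forms. The starting molecule is `CN[C@H](C#N)CO`, or with labels `N#C[C@H:3](CO)[NH:4][CH3:7]`. C3 carries the cyano group, the hydroxymethyl group, H3 and the nitrogen N4. N4 in turn carries the methyl carbon C7, and H7 is one of the hydrogens on C7. The two hydrogens that leave are thus separated by the chain C3, N4, C7. Dihydrogen `[H][H]` departs, and what remains is drawn as `[CH2+:7][NH:4][C:3](=C=[N-])CO`, with a formal positive charge on C7 and a formal negative charge on the nitrogen of the former cyano group. At the saddle point the reacting atoms H3, C3, N4, C7 and H7 form a ring of five atoms.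

What has to be known before any energy is quoted? The convention, and it is this: energies are given in electronic energy at B3LYP-D3(BJ)/def2-SVP in the gas phase, unless something else is named, and a barrier is counted from the minimum at the reactant end of the path. The saddle point and the minima on both sides of it were optimised at B3LYP-D3(BJ)/def2-SVP, and every other level enters as a single point on those geometries.

How high is the climb at the geometry's own level? The calculation gives a barrier in electronic energy above the minimum at the reactant end of the path at B3LYP-D3(BJ)/def2-SVP in the gas phase that comes to 58.7 kcal/mol. Where does the path end? For the far side the calculation gives a 43.7 kcal/mol reaction energy in electronic energy between the minima at the two ends of the path at B3LYP-D3(BJ)/def2-SVP in the gas phase.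

A sceptic now asks how much of that number belongs to the molecule and how much to the level. Which way does the barrier move, and by how much, when the level is changed?

Take the nearest name to begin with. The calculation gives a barrier in electronic energy above the minimum at the reactant end of the path at B3LYP/def2-SVP//B3LYP-D3(BJ)/def2-SVP in the gas phase that comes to 60.9 kcal/mol. Set against the starting level, going from B3LYP-D3(BJ)/def2-SVP to B3LYP/def2-SVP//B3LYP-D3(BJ)/def2-SVP, in electronic energy in the gas phase, raises the barrier, counted from the minimum at the reactant end of the path, by 2.2 kcal/mol. The reaction energy there appears as a 43.8 kcal/mol reaction energy in electronic energy between the minima at the two ends of the path at B3LYP/def2-SVP//B3LYP-D3(BJ)/def2-SVP in the gas phase.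

What does the next level give? The calculation gives a barrier in electronic energy above the minimum at the reactant end of the path at M06-2X/def2-TZVP//B3LYP-D3(BJ)/def2-SVP in the gas phase that comes to 68.3 kcal/mol. For this change of level, going from B3LYP-D3(BJ)/def2-SVP to M06-2X/def2-TZVP//B3LYP-D3(BJ)/def2-SVP, in electronic energy in the gas phase, raises the barrier, counted from the minimum at the reactant end of the path, by 9.7 kcal/mol. The far end of the path is placed by a 49.9 kcal/mol reaction energy in electronic energy between the minima at the two ends of the path at M06-2X/def2-TZVP//B3LYP-D3(BJ)/def2-SVP in the gas phase.

One level remains. The calculation gives a barrier in electronic energy above the minimum at the reactant end of the path at ωB97M-V/def2-TZVP//B3LYP-D3(BJ)/def2-SVP in the gas phase that comes to 68.2 kcal/mol. With it comes a 52.7 kcal/mol reaction energy in electronic energy between the minima at the two ends of the path at ωB97M-V/def2-TZVP//B3LYP-D3(BJ)/def2-SVP in the gas phase. As for the distance from the geometry's own level, going from B3LYP-D3(BJ)/def2-SVP to ωB97M-V/def2-TZVP//B3LYP-D3(BJ)/def2-SVP, in electronic energy in the gas phase, raises the barrier, counted from the minimum at the reactant end of the path, by 9.5 kcal/mol.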